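The bonds at stake in `[H]/N=C(/C)[C:6]1(N)[CH2:9][O:4][CH2:7]1>>[H]/N=C(/C)[C:6](N)=[CH2:7].[O:4]=[CH2:9]` are C6-C9, C7-O4, C6-C7 and C9-O4. What changes in this step is this: a carbon-carbon bond breaks, a carbon-oxygen bond breaks, a carbon-carbon single bond becomes a double bond and a carbon-oxygen single bond becomes a double bond; the class of this step holds steps that start from one molecule, taken from two public data sets and computed anew, that share one pattern of such changes with it. The sorting looks at the changing bonds and at which of them share an atom, at nothing beyond in the molecule; the members hold up to 9 non-hydrogen atoms. The reactant `[H]/N=C(/C)[C:6]1(N)[CH2:9][O:4][CH2:7]1` holds a saturated four-membered ring of three carbons and one oxygen: O4 is joined to the two methylene carbons C7 and C9, and both of these are joined to the ring carbon C6. The four bonds at stake are the four bonds of this ring. C6 bears two groups outside the ring, an amino group and an imine carbon; that imine carbon carries a methyl group and a double bond to a nitrogen with one hydrogen. C7 and C9 each bear two hydrogens, and O4 has only its two ring bonds. The ring opens across the two opposite bonds C6-C9 and C7-O4, and two molecules result. C6-C7 rises to a double bond in `[H]/N=C(/C)[C:6](=[CH2:7])N`, where C6 holds the amino group and the imine carbon and C7 is a methylene end. In that molecule a single bond links the new double bond to the imine double bond. C9-O4 rises to a double bond in formaldehyde, `C=O`. Counted from the minimum at the reactant end of the path: electronic energies, gas phase, geometries from B3LYP-D3(BJ)/def2-SVP throughout. -0.2 kcal/mol: by so much this step's barrier moves from B3LYP/def2-SVP, 64.3 kcal/mol, to B3LYP-D3(BJ)/def2-SVP, 64.1 kcal/mol. Over 99 steps of the class, computed alike, that change has a median of -0.5 kcal/mol; its middle eight tenths run from -0.8 kcal/mol to -0.2 kcal/mol: this step lies at the upper edge of that span. What carries over to a next step computed alike is the barrier at B3LYP/def2-SVP plus the class's median, with an allowance of 0.3 kcal/mol, as an estimate of the barrier at B3LYP-D3(BJ)/def2-SVP: of the steps counted, eight of ten or more bear that out. This step's own barriers, 64.3 kcal/mol at B3LYP/def2-SVP and 64.1 kcal/mol at B3LYP-D3(BJ)/def2-SVP, differ by 0.2 kcal/mol; with the median added the sum reads 63.8 kcal/mol and misses by 0.3 kcal/mol: within the allowance; on this step the median added makes the miss larger, not smaller. This step belongs to the 99 steps counted.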